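Student: People quote "the barrier" for this azide and this alkyne, but which number is it?

Tutor: Start from the step as drawn: `COC[N:4]=[N+:8]=[N-:1].c1cc([C:2]#[CH:3])co1>>COC[n:4]1[n:8][n:1][cH:3][c:2]1-c1ccoc1`. On the azide, N4 carries a methoxymethyl group, N8 stands in the middle of the chain with a formal plus charge, and N1 is the end of the chain with a formal minus charge. On the alkyne, C2 carries a furan ring and C3 carries a hydrogen. Two bonds form, N4-C2 and N1-C3. The product, `COCn1nncc1-c1ccoc1`, holds a new ring of five atoms.

The step drawn here, read from left to right, is a 1,3-dipolar cycloaddition of an azide to an alkyne.

Several questions sit inside yours. How high is the saddle point on the way to the product? Counted from where, and in which kind of energy? Does the number stay put when the method changes and the geometry is held fixed? And what happens to it when a surrounding medium is added?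

Every figure needs its terms, so let us fix them first: unless something else is named, an energy here is an electronic energy at ωB97M-V/def2-TZVP on geometries from B3LYP-D3(BJ)/def2-SVP in the gas phase and a barrier is counted from the separated molecules. On those terms, this step has an 18.4 kcal/mol barrier at ωB97M-V/def2-TZVP//B3LYP-D3(BJ)/def2-SVP in the gas phase, in electronic energy, above the separated molecules.

That is one correct answer, and there are others. Keep the geometries and swap the method for the energy. The barrier in electronic energy above the separated molecules in the gas phase, always with the saddle point and the minima on both sides as optimised at B3LYP-D3(BJ)/def2-SVP, comes to 12.7 kcal/mol at B3LYP-D3(BJ)/def2-SVP, 17.9 kcal/mol at M06-2X/6-311+G(d,p), 16.2 kcal/mol at ωB97X-D/def2-SVP and 18.4 kcal/mol at ωB97M-V/def2-TZVP. Each of the other two methods can also be set beside the level that supplied the geometries. Set against B3LYP-D3(BJ)/def2-SVP, M06-2X/6-311+G(d,p)//B3LYP-D3(BJ)/def2-SVP raises the barrier, counted from the separated molecules, by 5.2 kcal/mol; both barriers are in electronic energy in the gas phase. Likewise, set against B3LYP-D3(BJ)/def2-SVP, ωB97X-D/def2-SVP//B3LYP-D3(BJ)/def2-SVP raises the barrier, counted from the separated molecules, by 3.5 kcal/mol; both barriers are in electronic energy in the gas phase.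

Now turn to the medium, with two solvents, each treated by two continuum models. Start with the first solvent and its first model: the barrier, counted from the separated molecules, rises by 2.1 kcal/mol on the way from the gas phase into a conductor-like polarizable continuum model of acetonitrile, at B3LYP-D3(BJ)/def2-SVP, in electronic energy. With its second model, the barrier, counted from the separated molecules, rises by 1.2 kcal/mol on the way from the gas phase into the SMD (solvation model based on density) continuum model of acetonitrile, at B3LYP-D3(BJ)/def2-SVP, in electronic energy. Moving to the other solvent, the barrier, counted from the separated molecules, rises by 1.2 kcal/mol on the way from the gas phase into a conductor-like polarizable continuum model of toluene, at B3LYP-D3(BJ)/def2-SVP, in electronic energy. Its second model completes the set: the barrier, counted from the separated molecules, moves by 0.3 kcal/mol on the way from the gas phase into the SMD (solvation model based on density) continuum model of toluene, at B3LYP-D3(BJ)/def2-SVP, in electronic energy: the two values count as about the same.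

Finally, where does the step lead? The step has a reaction energy of -67.2 kcal/mol at ωB97M-V/def2-TZVP//B3LYP-D3(BJ)/def2-SVP in the gas phase, in electronic energy, between the minima at the two ends of the path. The same step shows a reaction energy of -64.8 kcal/mol at B3LYP-D3(BJ)/def2-SVP in the gas phase, in electronic energy, between the minima at the two ends of the path.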